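Which shape of the six-atom transition state, boat or chair, gives the lower barrier for the rearrangement of `C=C(OC)OCC(=C)C(F)(F)F` to `C=C(CCC(=O)OC)C(F)(F)F`, and by how much?

The labelled reactant is `CO[C:8](=[CH2:4])[O:6][CH2:9][C:5](C(F)(F)F)=[CH2:3]`. C8 carries the methoxy group, the oxygen O6 and a double bond to the methylene end C4. O6 leads on to the methylene carbon C9, and C9 is joined to C5. C5 bears the trifluoromethyl group and a double bond to the methylene end C3. The carbons C4, C9 and C3 carry only hydrogen besides their links in the chain. The substituents of the reacting chain thus stand on C8 and C5.

The labelled reaction is `CO[C:8](=[CH2:4])[O:6][CH2:9][C:5](C(F)(F)F)=[CH2:3]>>CO[C:8]([CH2:4][CH2:3][C:5](C(F)(F)F)=[CH2:9])=[O:6]`. Read from the two sides, C4-C3 forms and O6-C9 breaks. C8-O6 rises to a double bond, and C9-C5 rises to a double bond. C4-C8 drops to a single bond, and C5-C3 drops to a single bond. C8 ends up as the carbon of an ester group.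

Both paths make and break these same bonds. They differ by name: at the transition state the reacting atoms form a ring of six atoms, a boat on the one path and a chair on the other.

The forecaster reasoned that the trifluoromethyl group and the methoxy group would point outward in both shapes. It reasoned that the preference would then come from the two ring shapes alone. The forecaster pictured staggered fragments in the chair and eclipsed fragments in the boat. The forecaster expected that the chair transition state would lie below the boat transition state, and that the gap would be the one usual for an unhindered six-atom rearrangement.

The level is ωB97M-V/def2-TZVP//B3LYP-D3(BJ)/def2-SVP in the gas phase and the energies are given in electronic energy, unless something else is named; a barrier is counted from the reactant at its lowest located minimum. On the order of the two paths: the blind forecast that the chair path would have the lower barrier holds: the barrier in electronic energy above the reactant at its lowest located minimum at ωB97M-V/def2-TZVP//B3LYP-D3(BJ)/def2-SVP in the gas phase on the chair path, 22.5 kcal/mol, is lower than that on the boat path, 26.4 kcal/mol. The blind forecast of 4.0 kcal/mol for the gap by which the chair path would lie below the other, both barriers taken in electronic energy above the reactant at its lowest located minimum at ωB97M-V/def2-TZVP//B3LYP-D3(BJ)/def2-SVP in the gas phase, came out 0.1 kcal/mol too large, which counts as a hit.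

Side by side, the barrier in electronic energy above the reactant at its lowest located minimum at ωB97M-V/def2-TZVP//B3LYP-D3(BJ)/def2-SVP in the gas phase of the boat path lies 3.9 kcal/mol above that of the chair path. The chair path is favoured over the boat path, of the paths computed. At the product end of the fork, the reaction energy in electronic energy between the separate, relaxed molecules of the two sides at ωB97M-V/def2-TZVP//B3LYP-D3(BJ)/def2-SVP in the gas phase on the chair path, -37.6 kcal/mol, and that on the boat path, -37.6 kcal/mol, are about the same.

What sets the two transition states apart? By bond order is meant the Wiberg bond order in the IAO basis, by charge the IAO charge, at B3LYP-D3(BJ)/def2-SVP. As for their place along the reaction, the transition state is early in both paths. For the two bonds that form and break and for three of the atoms, the two paths are about the same in the C4-C3 distance, the O6-C9 distance, the charge on O6, the charge on C9 and the charge on C3, all at the transition state. Looking at the boat path alone, at the boat transition state, O6-C9 and C4-C3 are about equally far along. The charges part at the methylene carbon that started on C8: the charge on C4 at the chair transition state, -0.35 e, is more positive than that at the boat transition state, -0.39 e.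

Finally, for the level used for the geometries, the barrier in electronic energy above the reactant at its lowest located minimum at B3LYP-D3(BJ)/def2-SVP in the gas phase on the boat path, 21.2 kcal/mol, is higher than that on the chair path, 18.5 kcal/mol.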